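Notes to self on this cycloaddition. Read the groups off first. The three-nitrogen molecule is `CC(=O)[N-:6]/[N+:9](C)=[N:2]/C(F)(F)F`. N6 carries the acetyl group and the formal negative charge. N9 is the central nitrogen, with the methyl group and the formal positive charge. N2 at the other end carries a trifluoromethyl group. The other molecule is `FC(F)(F)[C:1]#[CH:8]`: C1 carries a trifluoromethyl group and C8 carries the hydrogen. Each end of the nitrogen chain has a substituent right on the reacting atom, and the two alkyne carbons are told apart by what they hold.

Two pairings are possible, and each forms two bonds. On path 2, `CC(=O)[N-:6]/[N+:9](C)=[N:2]/C(F)(F)F.FC(F)(F)[C:1]#[CH:8]>>CC(=O)[N:6]1[N:9](C)[N:2](C(F)(F)F)[C:1](C(F)(F)F)=[CH:8]1`, N2-C1 forms and N6-C8 forms. That puts the two trifluoromethyl groups on neighbouring ring atoms in `CC(=O)N1C=C(C(F)(F)F)N(C(F)(F)F)N1C`. On path 1, `CC(=O)[N-:6]/[N+:9](C)=[N:2]/C(F)(F)F.FC(F)(F)[C:1]#[CH:8]>>CC(=O)[N:6]1[N:9](C)[N:2](C(F)(F)F)[CH:8]=[C:1]1C(F)(F)F`, N2-C8 forms and N6-C1 forms, and the product is `CC(=O)[N:6]1[C:1](C(F)(F)F)=[CH:8][N:2](C(F)(F)F)[N:9]1C`. In either product the ring has five atoms: N6, N9, N2 and the two former alkyne carbons. N2-N9 drops to a single bond and C1-C8 drops from a triple to a double bond on both paths. The whole question is which end of the nitrogen chain meets which alkyne carbon.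

The forecaster judged that the two nitrogen ends were electronically alike. It reasoned that contacts between substituents would then settle the matter. Path 2 should press the trifluoromethyl group on N2 against the one on C1 at a single forming bond, with repulsion between their lone pairs. Path 1 should bring the trifluoromethyl group on N2 up to the small hydrogen on C8 alone. The acetyl group on N6 could rotate out of the way of the group on C1. The forecaster also reasoned that the larger lobe of the alkyne's empty orbital would lie on C8, and that this lobe would suit the imine-type end N2. The forecaster expected that path 1 would have the lower barrier, and it guessed a size for the gap.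

Unless something else is named, an energy here is an electronic energy at ωB97M-V/def2-TZVP on geometries from B3LYP-D3(BJ)/def2-SVP in the gas phase, and a barrier is counted from the separated molecules. On the ordering of the two paths, the blind forecast that path 1 would have the lower barrier does not hold: the barrier in electronic energy above the separated molecules at ωB97M-V/def2-TZVP//B3LYP-D3(BJ)/def2-SVP in the gas phase on path 1, 12.7 kcal/mol, is higher than that on path 2, 11.6 kcal/mol. The blind forecast of 2.5 kcal/mol for the gap by which path 1 would lie below the other, both barriers taken in electronic energy above the separated molecules at ωB97M-V/def2-TZVP//B3LYP-D3(BJ)/def2-SVP in the gas phase, came out 3.6 kcal/mol too large.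

The barrier in electronic energy above the separated molecules at ωB97M-V/def2-TZVP//B3LYP-D3(BJ)/def2-SVP in the gas phase of path 1 lies 1.1 kcal/mol above that of path 2, and path 2 is favoured over path 1, of the paths computed. For the same two saddle points, the barrier in electronic energy above the separated molecules at B3LYP-D3(BJ)/def2-SVP in the gas phase on path 2, 5.6 kcal/mol, and that on path 1, 6.4 kcal/mol, are about the same. Then the products: the reaction energy in electronic energy between the separate, relaxed molecules of the two sides at ωB97M-V/def2-TZVP//B3LYP-D3(BJ)/def2-SVP in the gas phase on path 1, -67.3 kcal/mol, is higher than that on path 2, -68.9 kcal/mol.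

Now the saddle points themselves. At both transition states the reacting atoms form a ring of five atoms. By bond order is meant the Wiberg bond order in the IAO basis, by charge the IAO charge, at B3LYP-D3(BJ)/def2-SVP. The transition state is early in both paths. N2-C1 has made 29% of its change in bond order at the transition state of path 2, and N6-C8 has made 30% of its change in bond order. At the transition state of path 2, N6-C8 and N2-C1 are about equally far along. For the other pairing, N2-C8 has made 34% of its change in bond order at the transition state of path 1, and N6-C1 has made 24% of its change in bond order.

Next the charges, starting with the alkyne carbons. Path 2 shows -0.09 e on C1 at the transition state of path 2 and -0.13 e on C8. Path 1 shows -0.11 e on C8 at the transition state of path 1 and -0.14 e on C1. Over at the acetylated end, the charge on N6 at the transition state of path 2, -0.22 e, and that at the transition state of path 1, -0.23 e, are about the same. At the other nitrogen end, the charge on N2 at the transition state of path 1, -0.25 e, is more positive than that at the transition state of path 2, -0.29 e.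

Does the charge on N2 at the transition state go along with the barrier here?

In this pair the lower barrier in electronic energy above the separated molecules at ωB97M-V/def2-TZVP//B3LYP-D3(BJ)/def2-SVP in the gas phase goes with the more negative charge on N2 at the transition state.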